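`O=C(C(F)(F)F)[C@@H:9]1[CH2:7][C:1](=O)[O:5]1`

A trifluoroacetyl group sits directly on C9, a stereocentre of the four-membered ring in `O=C(C(F)(F)F)[C@@H:9]1[CH2:7][C:1](=O)[O:5]1`, and a carbonyl oxygen sits on C1, the ring carbon joined to the methylene carbon C7. The reaction as drawn is `O=C(C(F)(F)F)[C@@H:9]1[CH2:7][C:1](=O)[O:5]1>>O=[C:1]=[O:5].O=C(C(F)(F)F)[CH:9]=[CH2:7]`. As drawn, from left to right, this step is a loss of carbon dioxide from a beta-lactone ([2+2] cycloreversion to an alkene). On the left stands one molecule, whose ring runs through C1, O5, C9 and C7. On the right stand two molecules: carbon dioxide `O=[C:1]=[O:5]`, which holds C1 and O5, and the enone `O=C(C(F)(F)F)[CH:9]=[CH2:7]`, which holds C7 and C9. Two ring bonds break: C7-C1, between two carbons, and C9-O5, between carbon and oxygen. No atom pair that stands apart in the reactant is joined on the product side. The new features are two double bonds between atoms already joined: C7-C9 rises to a double bond, and O5-C1 rises to a double bond. The carbonyl oxygen on C1 becomes the second oxygen of carbon dioxide. C9, a stereocentre in the reactant, is an alkene carbon in the enone, attached to the ketone carbonyl of the trifluoroacetyl group, and C7 is the methylene end of that alkene. Energies, geometries and harmonic frequencies alike come from B3LYP-D3(BJ)/def2-SVP, gas phase; the class is one in which one molecule becomes two; a reaction energy here is the product side's energy less the reactant side's, taken between the separate, relaxed molecules of the two sides. The electronic reaction energy of this step, -16.1 kcal/mol, becomes -18.8 kcal/mol with zero-point energy: the correction amounts to -2.7 kcal/mol. The correction is a change in zero-point energy, the energy that every vibration keeps even at absolute zero: two molecules made from one have fewer vibrations together than the one had. Leaving the class aside and counting all 8,144 computed steps in which one molecule becomes two, none larger than 24 non-hydrogen atoms, the middle one of the corrections is -3.8 kcal/mol; four in five stay between -5.0 kcal/mol and -2.4 kcal/mol; without a class to go by, the estimate is the electronic reaction energy less 3.8 kcal/mol, give or take 1.4 kcal/mol. The 172 steps counted for this class have their median correction at -2.6 kcal/mol, and four in five of the corrections lie between -3.2 kcal/mol and -2.3 kcal/mol; the step told here stands inside that range. For a further step of the class: take 2.6 kcal/mol off its electronic reaction energy to obtain the one with zero-point energy; margin 0.6 kcal/mol (how far that range reaches from its median); the two margins come from how far the corrections scatter; the error of the level itself is in neither. The coarser rule, worked on this step, gives -19.9 kcal/mol where the calculation has -18.8 kcal/mol: 1.1 kcal/mol apart, inside the coarser rule's margin of 1.4 kcal/mol. The class's rule yields -16.1 kcal/mol less 2.6 kcal/mol, that is -18.7 kcal/mol, and leaves 0.1 kcal/mol to the computed -18.8 kcal/mol: inside the class's margin of 0.6 kcal/mol; the nearer estimate is the class's.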